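Which groups sit on the reacting atoms? The drawing settles that much: `C[SiH2:8][CH2:4][C@@H:5](C)[F:7]>>C[SiH2:8][F:7].C[CH:5]=[CH2:4]`. Si8 carries a methyl group and two hydrogens. C4 is a methylene group between Si8 and C5. C5 carries a methyl group, a hydrogen and F7. The drawing also demands the bond changes: Si8-F7 forms, Si8-C4 and C5-F7 break, and C4-C5 rises to a double bond.

The step drawn here, read from left to right, is a four-centre beta-elimination of a 2-substituted ethylsilane.

What can the structures alone say about the cost? The forecaster pictured one concerted transition state with fluorine bridging silicon and carbon. It reasoned that the affinity of silicon for fluorine should ease that arrangement. It expected C5 to become partly cationic as the fluorine departed. It reasoned that the breaking Si8-C4 bond and the methyl group on C5 would both stabilise that charge. It argued that such a cyclic transition state would still carry an intrinsic cost.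

And the balance of the whole step? The forecaster reasoned that the silicon-fluorine bond would more than repay the lost carbon-fluorine bond. It expected the new pi bond to roughly offset the lost silicon-carbon bond. It judged that the methyl group on the alkene would add a small extra gain. It concluded that the step should run downhill.

A barrier needs its terms stated: the level is ωB97M-V/def2-TZVP//B3LYP-D3(BJ)/def2-SVP in the gas phase, the energies are given in electronic energy and a barrier is counted from the reactant at its lowest located minimum, unless something else is named. How high is the saddle point on that scale? The calculation gives a barrier that comes to 31.2 kcal/mol in electronic energy above the reactant at its lowest located minimum at ωB97M-V/def2-TZVP//B3LYP-D3(BJ)/def2-SVP in the gas phase. The blind forecast of 33.0 kcal/mol for the barrier in electronic energy above the reactant at its lowest located minimum at ωB97M-V/def2-TZVP//B3LYP-D3(BJ)/def2-SVP in the gas phase was 1.8 kcal/mol too high, which counts as a hit.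

But is the bare electronic figure the one to quote? Zero-point energy brings a barrier that comes to 29.5 kcal/mol in electronic energy with zero-point energy above the reactant at its lowest located minimum at ωB97M-V/def2-TZVP//B3LYP-D3(BJ)/def2-SVP in the gas phase. Enthalpy is the next kind to ask about, and it comes with a barrier that comes to 29.5 kcal/mol in enthalpy above the reactant at its lowest located minimum at ωB97M-V/def2-TZVP//B3LYP-D3(BJ)/def2-SVP in the gas phase.

The free energy of activation is the free-energy difference between the transition state and the reactant, the quantity that governs the rate of the step. The harmonic treatment yields a barrier that comes to 29.7 kcal/mol in free energy (harmonic, 1 atm) above the reactant at its lowest located minimum at ωB97M-V/def2-TZVP//B3LYP-D3(BJ)/def2-SVP in the gas phase. What of the low modes? Their treatment after Grimme yields a barrier that comes to 29.7 kcal/mol in free energy (low modes after Grimme, 1 atm) above the reactant at its lowest located minimum at ωB97M-V/def2-TZVP//B3LYP-D3(BJ)/def2-SVP in the gas phase. And the standard state? The change of state in the harmonic treatment brings a barrier that comes to 29.7 kcal/mol in free energy (harmonic, 1 M) above the reactant at its lowest located minimum at ωB97M-V/def2-TZVP//B3LYP-D3(BJ)/def2-SVP in the gas phase. With the low modes after Grimme, the same change brings a barrier that comes to 29.7 kcal/mol in free energy (low modes after Grimme, 1 M) above the reactant at its lowest located minimum at ωB97M-V/def2-TZVP//B3LYP-D3(BJ)/def2-SVP in the gas phase.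

Where does the step lead? The path closes with a -17.5 kcal/mol reaction energy in electronic energy between the minima at the two ends of the path at ωB97M-V/def2-TZVP//B3LYP-D3(BJ)/def2-SVP in the gas phase. Its two ends also carry a -14.0 kcal/mol reaction energy in electronic energy between the minima at the two ends of the path at B3LYP-D3(BJ)/def2-SVP in the gas phase. The separated molecules give a -13.7 kcal/mol reaction energy in electronic energy between the separate, relaxed molecules of the two sides at ωB97M-V/def2-TZVP//B3LYP-D3(BJ)/def2-SVP in the gas phase. The blind forecast of -12.0 kcal/mol for the reaction energy in electronic energy between the separate, relaxed molecules of the two sides at ωB97M-V/def2-TZVP//B3LYP-D3(BJ)/def2-SVP in the gas phase was 1.7 kcal/mol too high, which counts as a hit.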